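Let us put `CC/[CH:7]=[CH:9]/[CH2:5][O:6][C:2](C)=[CH2:4]` on the board and read what is drawn. O6 is the hinge of the molecule. On one side it is bonded to C2, which carries a methyl group and a double bond to the terminal methylene C4. On the other side it is bonded to the methylene C5, and C5 is joined to C9, which is double-bonded to C7. C7 bears an ethyl group. The product is `CC[C@@H:7]([CH2:4][C:2](C)=[O:6])[CH:9]=[CH2:5]`.

We go through the bonds one at a time. C4-C7 forms. O6-C5 breaks. C2-O6 rises to a double bond, and that gives the ketone. C5-C9 rises to a double bond, and that gives the vinyl end. C4-C2 drops to a single bond. C9-C7 drops to a single bond. C7 now holds four different groups and is a stereocentre.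

At the saddle point the reacting atoms form a ring of six atoms, in the boat shape. All the stationary points come from optimisation at B3LYP-D3(BJ)/def2-SVP, and every other level is a single point on those geometries.

How high is the climb to this saddle point, and how does its value differ from one level to another? Before we write any energy we fix our convention: energies are given in electronic energy at B3LYP-D3(BJ)/def2-SVP in the gas phase, unless something else is named, and a barrier is counted from the reactant at its lowest located minimum. With the geometry's own level the calculation finds a barrier in electronic energy above the reactant at its lowest located minimum at B3LYP-D3(BJ)/def2-SVP in the gas phase that comes to 29.6 kcal/mol. For the balance of the step we get a reaction energy in electronic energy between the separate, relaxed molecules of the two sides at B3LYP-D3(BJ)/def2-SVP in the gas phase that comes to -17.8 kcal/mol.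

What happens with the basis set of the geometries kept? Here we obtain a barrier in electronic energy above the reactant at its lowest located minimum at ωB97X-D/def2-SVP//B3LYP-D3(BJ)/def2-SVP in the gas phase that comes to 36.6 kcal/mol. As for the shift, going from B3LYP-D3(BJ)/def2-SVP to ωB97X-D/def2-SVP//B3LYP-D3(BJ)/def2-SVP, in electronic energy in the gas phase, raises the barrier, counted from the reactant at its lowest located minimum, by 7.0 kcal/mol. The two sides are separated by a reaction energy in electronic energy between the separate, relaxed molecules of the two sides at ωB97X-D/def2-SVP//B3LYP-D3(BJ)/def2-SVP in the gas phase that comes to -19.9 kcal/mol.

Now the remaining level on our board. The single points yield a barrier in electronic energy above the reactant at its lowest located minimum at ωB97M-V/def2-TZVP//B3LYP-D3(BJ)/def2-SVP in the gas phase that comes to 35.7 kcal/mol. Against our starting value, going from B3LYP-D3(BJ)/def2-SVP to ωB97M-V/def2-TZVP//B3LYP-D3(BJ)/def2-SVP, in electronic energy in the gas phase, raises the barrier, counted from the reactant at its lowest located minimum, by 6.1 kcal/mol. For the balance the computed result is a reaction energy in electronic energy between the separate, relaxed molecules of the two sides at ωB97M-V/def2-TZVP//B3LYP-D3(BJ)/def2-SVP in the gas phase that comes to -18.7 kcal/mol.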